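Student: How high is the barrier for this allyl shift, and how does the number depend on the level that is named with it?

Tutor: Let us begin with the structure, `CC(=O)[c:3]1[c:7]([O:2][CH2:4][CH:9]=[CH2:5])cc[cH:10][cH:1]1`. A benzene ring carries an allyloxy group on C7 and an acetyl group on the neighbouring ring carbon C3. The oxygen O2 is bound to the methylene carbon C4, C4 is bound to C9, and C9 holds a double bond to the terminal methylene carbon C5. On the other side of C3 sit the ring carbons C1 and C10, each with one hydrogen.

Now the product, `CC(=O)[C@@:3]1([CH2:5][CH:9]=[CH2:4])[C:7](=[O:2])C=C[CH:10]=[CH:1]1`. C3-C5 forms, so the allyl group is now attached to the carbon that already bears the acetyl group. O2-C4 breaks. C7-O2 rises to a double bond, which gives a ring ketone, and C4-C9 rises to a double bond, while C9-C5 drops to a single bond. C3 ends with four carbon neighbours, so the six-membered carbocycle of the product is a cyclohexadienone and no longer a benzene ring.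

At the saddle point the atoms C3, C7, O2, C4, C9 and C5 form a ring of six in a chair shape. C10-C1 lies outside that ring.

What does this rearrangement cost, and where does the product lie against the reactant? One convention comes ahead of any energy: unless something else is named, an energy here is an electronic energy at B3LYP-D3(BJ)/def2-SVP in the gas phase, and a barrier is counted from the reactant at its lowest located minimum. The saddle point and the minima on both sides were optimised at B3LYP-D3(BJ)/def2-SVP, and every other level is a single point on those geometries.

For the geometry's own level the calculation gives a barrier in electronic energy above the reactant at its lowest located minimum at B3LYP-D3(BJ)/def2-SVP in the gas phase that comes to 31.9 kcal/mol. The product side comes with a reaction energy of 13.7 kcal/mol in electronic energy between the separate, relaxed molecules of the two sides at B3LYP-D3(BJ)/def2-SVP in the gas phase.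

What do the other levels say for the same saddle point? Take away the dispersion term and keep the basis set: the result is a barrier in electronic energy above the reactant at its lowest located minimum at B3LYP/def2-SVP//B3LYP-D3(BJ)/def2-SVP in the gas phase that comes to 37.5 kcal/mol. Stated as a shift, in electronic energy in the gas phase, the change from B3LYP-D3(BJ)/def2-SVP to B3LYP/def2-SVP//B3LYP-D3(BJ)/def2-SVP raises the barrier, counted from the reactant at its lowest located minimum, by 5.6 kcal/mol.

Next comes the other basis set, where we find a barrier in electronic energy above the reactant at its lowest located minimum at B3LYP/6-31G(d)//B3LYP-D3(BJ)/def2-SVP in the gas phase that comes to 35.9 kcal/mol. Here in electronic energy in the gas phase, the change from B3LYP-D3(BJ)/def2-SVP to B3LYP/6-31G(d)//B3LYP-D3(BJ)/def2-SVP raises the barrier, counted from the reactant at its lowest located minimum, by 4.0 kcal/mol.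

The remaining level yields a barrier in electronic energy above the reactant at its lowest located minimum at ωB97X-D/6-311+G(d,p)//B3LYP-D3(BJ)/def2-SVP in the gas phase that comes to 35.9 kcal/mol. Its product side has a reaction energy of 9.7 kcal/mol in electronic energy between the separate, relaxed molecules of the two sides at ωB97X-D/6-311+G(d,p)//B3LYP-D3(BJ)/def2-SVP in the gas phase. Against the geometry's own level, in electronic energy in the gas phase, the change from B3LYP-D3(BJ)/def2-SVP to ωB97X-D/6-311+G(d,p)//B3LYP-D3(BJ)/def2-SVP raises the barrier, counted from the reactant at its lowest located minimum, by 4.0 kcal/mol.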